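`COC(=O)C[N+:1]([B-:8](F)(F)[CH2:2][CH:6]=[CH2:5])=[CH2:4]>>COC(=O)C[N:1]([B:8](F)F)[CH2:4][CH2:5][CH:6]=[CH2:2]`

`COC[N+:1]([B-:8](F)(F)[CH2:2][CH:6]=[CH2:5])=[CH2:4]>>COC[N:1]([B:8](F)F)[CH2:4][CH2:5][CH:6]=[CH2:2]`

The two reactions drawn here belong to one class: read from left to right, each is a transfer of the allyl group from boron to the imine carbon within the adduct of an allylborane with an imine, over a ring of six, giving an aminoborane.

What stays the same in both reactions is the whole reacting core. A boron atom, B8, carries two fluorines and an allyl group and is bonded to the imine nitrogen N1, which has a double bond to the methylene carbon C4. N1 bears the formal plus charge and B8 the formal minus. The allyl chain runs from C2 on boron through C6 to the end carbon C5, with its double bond between C6 and C5.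

In the (methoxycarbonyl)methyl member and the methoxymethyl member alike, C5-C4 forms and C2-B8 breaks. C5-C6 drops to a single bond, C6-C2 rises to a double bond, and N1-C4 drops to a single bond.

The one group changed is the one on N1: a methylene carrying a methyl ester in the (methoxycarbonyl)methyl member, a methylene carrying a methoxy group in the methoxymethyl member. Neither bond that forms or breaks touches N1, but N1 is directly bonded to C4 and to B8, and each of those atoms is an end of one such bond.

Each product is a neutral aminoborane. N1 holds B8 with its two fluorines, the varied group, and a butenyl chain attached through C4 and ending in the alkene carbon C2.

Every barrier below is an electronic energy at B3LYP-D3(BJ)/def2-SVP; either member's barrier starts from the reactant at its lowest located minimum; the geometries come from the gas phase for both media; which barrier is the lower is said only for gaps over 1.0 kcal/mol. The members are compared by their boat transition states, and the chair ones are left out.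

In the gas phase the calculation gives 10.6 kcal/mol for the (methoxycarbonyl)methyl member and 11.2 kcal/mol for the methoxymethyl member, a gap of 0.6 kcal/mol: too close to call.

In a conductor-like polarizable continuum model of toluene one finds a barrier of 11.0 kcal/mol for the (methoxycarbonyl)methyl member and of 12.5 kcal/mol for the methoxymethyl member; the gap is 1.5 kcal/mol, and the lower barrier is the (methoxycarbonyl)methyl member's.

The change from the gas phase to the conductor-like model of toluene moves the (methoxycarbonyl)methyl member's barrier by +0.4 kcal/mol and the methoxymethyl member's by +1.3 kcal/mol; the gap between the two, counted as the methoxymethyl member's barrier less the (methoxycarbonyl)methyl member's, changes from +0.6 kcal/mol to +1.5 kcal/mol, by 0.9 kcal/mol.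

Taking the counted pairs of the class together, 213 pairs of 158 reactions, a single barrier moves by a median of 1.1 kcal/mol, the gap of a pair by a median of 0.3 kcal/mol, signs left aside; eight of ten gaps stay within 0.6 kcal/mol; of the 136 pairs whose gap is called in the gas phase, the order in the conductor-like model of toluene is the same in 129, the reverse in none and too close to call in 7; this pair is among those counted.

Turning to a further pair of the class, what the gap is in the gas phase serves as the estimate in the conductor-like model of toluene, and eight of ten stay within 0.6 kcal/mol of that; the barriers themselves move at least twice as far: 1.1 kcal/mol in the median against 0.3 kcal/mol; what is counted is what the change of medium does to a pair's gap, not the error of the continuum model.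

For this pair the gap's move is 0.9 kcal/mol: beyond the 0.6 kcal/mol that covers eight cases of ten; too close to call in the gas phase, the pair's order is called in the conductor-like model of toluene: the (methoxycarbonyl)methyl member has the lower barrier.

How often such an estimate holds was counted on some computed cases of the class; for further cases it may hold less often.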